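Amino, methyl and imino groups sit on or next to the reacting atoms of the step `[H]/N=[C:4](\[N:6]=[CH:8]\N)[C:5](C)(C)N>>C[C:5](C)(N)[C@@H:8](N)[N:6]=[C:4]=N`. The steps of its class are taken from two public data sets and computed anew: those in which the same pattern of bonds between the same elements forms, breaks and changes in order. In the reactant, C5 bears two methyl groups and an amino group, and its fourth bond goes to C4. C4 is an imine carbon: a double bond joins it to a terminal imino nitrogen that bears one hydrogen, and a single bond joins it to N6. N6 carries no hydrogen and is double-bonded to C8, and C8 bears one hydrogen and an amino group. The reacting atoms thus make up the open chain C5, C4, N6, C8, in which C5 and C8 are separated by two atoms. In the step, C5 passes from C4 to C8 across N6, and it keeps its two methyl groups and its amino group. C5-C8 forms and C5-C4 breaks. C4-N6 rises to a double bond, and C8-N6 drops to a single bond. The double bond between C4 and the terminal imino nitrogen stays in place, and no hydrogen changes its position. At the transition state the reacting atoms form a ring of four atoms: C4, N6, C8 and C5. The product `C[C:5](C)(N)[C@@H:8](N)[N:6]=[C:4]=N` is an isomer of the reactant and holds a carbodiimide unit: C4 stands between N6 and the imino nitrogen, double-bonded to both, and bears no carbon substituent. C8 is now a stereocentre, bearing one hydrogen, an amino group, N6 and C5. Both barriers are electronic energies in the gas phase, counted from the minimum at the reactant end of the path, on geometries from B3LYP-D3(BJ)/def2-SVP. From M06-2X/def2-TZVP to ωB97M-V/def2-TZVP this step's barrier goes from 87.8 kcal/mol to 89.0 kcal/mol: by +1.2 kcal/mol. In its class, 135 steps computed alike, the same change comes to +0.7 kcal/mol in the median and to between -1.7 kcal/mol and +2.5 kcal/mol in eight of ten: this step lies inside that span. Add the class's median to a barrier at M06-2X/def2-TZVP: in eight of ten or more of these steps the sum lay within 2.4 kcal/mol of the barrier at ωB97M-V/def2-TZVP; on a next step of the class allow for as much. For this step too the sum came within the allowance: 88.5 kcal/mol, 0.5 kcal/mol from its barrier at ωB97M-V/def2-TZVP; taken as it is, the barrier at M06-2X/def2-TZVP misses that at ωB97M-V/def2-TZVP by 1.2 kcal/mol; this step is itself among the 135 steps counted.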